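Let's take one ring closure today. Start with me at the reactant end of the path, where the chain is still open and every bond stands as drawn: `CCC/[C:8]([CH:9]=[CH2:2])=[CH:7]/[CH:4]=[C:3]=O>>CCC[C:8]1=[CH:9][CH2:2][C:3](=O)[CH:4]=[CH:7]1`. The step drawn here, read from left to right, is a six-electron ring closure of a dienylketene to a cyclohexa-2,4-dienone.

Read the left side with me, atom by atom. What sits at the head of the chain? C3, the ketene carbon, which carries the oxygen and is double-bonded to C4. From C4 a single bond runs to C7, C7 is double-bonded to C8, a single bond joins C8 to C9, and C9 is double-bonded to the terminal methylene carbon C2. The propyl group stands on C8, and none of its bonds changes as drawn.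

Now the right side. Which bond is new? C3-C2 forms. That joins C2, C3, C4, C7, C8 and C9 into a ring. The product as drawn has a six-membered ring, with the oxygen now on a ring ketone. Does anything break? Nothing does, as drawn. The other bonds only change order: C3-C4 drops to a single bond, C4-C7 rises to a double bond, C7-C8 drops to a single bond, C8-C9 rises to a double bond, and C9-C2 drops to a single bond.

So much for the two ends; the path between them is still open. You need two conventions for it. What follows is electronic energy at B3LYP-D3(BJ)/def2-SVP in the gas phase wherever nothing else is named, with each barrier counted from the minimum at the reactant end of the path. Bond orders are Wiberg bond orders in the IAO basis and charges are IAO charges.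

Now take the pair that must bond, C3 and C2. 24% into the stretch of the path in which the bonds change, the electronic energy at B3LYP-D3(BJ)/def2-SVP in the gas phase stands at 5.1 kcal/mol above the minimum at the reactant end of the path; C3-C2 is 2.35 Å long (bond order 0.16).

Where does the transition state lie? The transition state lies at 37% of the stretch of the path in which the bonds change. And how far have the bond changes come there? Judged by how far the bond changes have come, the transition state is early. How high does it stand? The calculation gives a barrier of 6.0 kcal/mol in electronic energy above the minimum at the reactant end of the path at B3LYP-D3(BJ)/def2-SVP in the gas phase. Beside it stands a barrier of 9.4 kcal/mol in electronic energy above the minimum at the reactant end of the path at ωB97M-V/def2-TZVP//B3LYP-D3(BJ)/def2-SVP in the gas phase.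

Go on along the path and look at C3-C2 once more. 74% into the stretch of the path in which the bonds change, the electronic energy at B3LYP-D3(BJ)/def2-SVP in the gas phase stands at 8.0 kcal/mol below the minimum at the reactant end of the path; C3-C2 is 1.85 Å long (bond order 0.75). Note that the point at 74% of that stretch is not the path's end: its energy stands 23.2 kcal/mol above the minimum at the product end of the path. The step comes with a -31.2 kcal/mol reaction energy in electronic energy between the minima at the two ends of the path at B3LYP-D3(BJ)/def2-SVP in the gas phase.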